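Frontier orbital energies open the analysis of the reaction `FC(F)[C:3]#[N+:5][S-:4].C/[CH:1]=[N:9]/c1ccc(F)cc1>>C[C@@H:1]1[C:3](C(F)F)=[N:5][S:4][N:9]1c1ccc(F)cc1`. Partner A is `FC(F)[C:3]#[N+:5][S-:4]`, which bears C3, S4 and N5, and partner B is `C/[CH:1]=[N:9]/c1ccc(F)cc1`, which bears C1 and N9. Partner A has the HOMO of partner A at -6.7 eV at B3LYP-D3(BJ)/def2-SVP and the LUMO of partner A at -1.5 eV at B3LYP-D3(BJ)/def2-SVP. Partner B has the HOMO of partner B at -6.2 eV at B3LYP-D3(BJ)/def2-SVP and the LUMO of partner B at -1.1 eV at B3LYP-D3(BJ)/def2-SVP. Which pairing of an occupied with an empty orbital lies closer? The gap from the HOMO of partner B to the LUMO of partner A at B3LYP-D3(BJ)/def2-SVP, 4.7 eV, is smaller than the gap from the HOMO of partner A to the LUMO of partner B at B3LYP-D3(BJ)/def2-SVP, 5.6 eV. The step drawn here, read from left to right, is a 1,3-dipolar cycloaddition of a nitrile sulfide to an imine. This way round is computed here as a rival to the other one; whether partners of these two kinds take it in an experiment is not said here.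

The drawn structures fix the task. In partner A, C3 carries a difluoromethyl group and is triply bonded to N5, which bears a formal positive charge; S4, attached to N5, bears a formal negative charge. In partner B, C1 carries a methyl group and is doubly bonded to N9, which carries a para-fluorophenyl group. Two bonds have to form, C3-C1 and S4-N9, so a five-membered ring closes. In the product, C3-N5 is drawn as a double bond, and C1-N9 drops to a single bond. Do the two new bonds grow in step, or does one run ahead? Does the path pass through an intermediate?

The saddle point shows 2.07 Å for C3-C1 and 2.81 Å for S4-N9 at the transition state. In the finished ring, the same contacts are C3-C1 measuring 1.53 Å at the product end of the path and S4-N9 measuring 1.77 Å. Distances alone leave the progress of each bond open, and bond orders come in here: bond orders are Wiberg bond orders in the IAO basis and charges are IAO charges, at B3LYP-D3(BJ)/def2-SVP. The bond order of C3-C1 at the transition state, 0.36, is larger than that of S4-N9, 0.20. C3-C1 stands at 38% of its change in bond order at the transition state, and S4-N9 stands at 21% of its change in bond order. Along the path C3-C1 changes before S4-N9, and along the path the bonds change in one stage. Where on the path does the saddle point lie? On average the two forming bonds stand at 30% of their change in bond order at the transition state, and the transition state is early. Does net charge pass from one partner to the other by this point? The two partners carry a net charge of 0.01 e on partner A at the transition state and a net charge of -0.01 e on partner B at the transition state.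

How high is the climb? Barriers are counted from the complex of the two partners; unless something else is named they are given in electronic energy, in the gas phase, at ωB97M-V/def2-TZVP//B3LYP-D3(BJ)/def2-SVP. The calculation arrives at a barrier in electronic energy above the complex of the two partners at ωB97M-V/def2-TZVP//B3LYP-D3(BJ)/def2-SVP in the gas phase that comes to 18.3 kcal/mol. What does it cost to bend each partner into its saddle-point shape? The electronic distortion energy of partner B at B3LYP-D3(BJ)/def2-SVP in the gas phase, 7.4 kcal/mol, is smaller than that of partner A, 15.8 kcal/mol. Against these costs stands an electronic interaction energy of -20.1 kcal/mol between the two distorted partners at the transition state at B3LYP-D3(BJ)/def2-SVP in the gas phase. Where does the step end? The ring closure comes out with a reaction energy in electronic energy between the minima at the two ends of the path at ωB97M-V/def2-TZVP//B3LYP-D3(BJ)/def2-SVP in the gas phase that comes to -37.1 kcal/mol.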